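You have exactly what the forecaster had: the structures, the bonds that change, the level, the medium and the question. What could it not see? Any number from the calculation. Here is the step: `O=[S@@]1NC(Cc2ccc3c(ccc[c:2]3[CH:7]=[CH2:6])c2)=NO1.[C:5](C)(C)C>>C[C:5](C)(C)[CH2:6][CH:7][c:2]1cccc2cc(CC3=NO[S@](=O)N3)ccc21`.

What happens here is an attack of a carbon radical at the unsubstituted end of a vinyl arene.

Read the drawing with me. On the left stand the substrate, a naphthalene with a vinyl group on C2, and the tert-butyl radical, whose radical centre is C5. On the right the new bond is C6-C5, C6-C7 drops to a single bond, and the radical centre is C7.

What would you reason from that alone? The forecaster reasoned that the addition would be strongly exothermic because a sigma bond would replace a pi bond and the naphthyl group would stabilise the new radical. That should point to an early transition state with a long forming C6-C5 bond. The tert-butyl radical should be nucleophilic, and its singly occupied orbital should interact well with the low-lying acceptor orbital of the vinyl arene. The forecaster argued that this polar help would lower the intrinsic barrier. Repulsion between the three methyl groups on C5 and the hydrogens on C6 should keep the barrier from vanishing. And the attraction between the partners? The forecaster reasoned that dispersion would hold them together before reaction. It expected part of that attraction to be lost in the reactive approach and the barrier to be larger for that loss.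

Turn now to the calculation, and keep one convention in mind: barriers start from the complex of the two partners, as gas-phase electronic energy.

The coordinates and energies were obtained with OrbMol v2, which is a neural network potential.

Take the energy of the whole step: you get a reaction energy of -28.0 kcal/mol from one end of the path to the other. And how high is the climb? The computed step has a barrier of 7.2 kcal/mol. The blind forecast of 6.5 kcal/mol for the barrier was 0.7 kcal/mol too low. The barrier is counted from one arrangement and conformer of the partners, and a lower one is not ruled out.

What about the geometry? Set the three pictures side by side. The optimised structures give C6-C7 at 1.33 Å at the path's reactant end, then a C6-C7 distance of 1.35 Å in the transition structure, then a C6-C7 distance of 1.49 Å at the product end. Next to that bond you have C7-C2 at 1.48 Å at the start of the path, then a C7-C2 distance of 1.46 Å at the transition state, then a C7-C2 distance of 1.39 Å in the path's last minimum.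

And the new bond? The product has a C6-C5 separation of 1.55 Å at the path's end. The saddle point shows C6-C5 of length 2.33 Å in the transition state. The forecast of 2.33 Å for C6-C5 was right to the printed digit. The potential mimics ωB97M-V with def2-TZVPD.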